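Which bonds have to be made and broken, named by their atom labels, in `[OH:9][CH2:2][CH2:6][CH:1]=[O:4]>>[OH:4][CH:1]=[CH2:6].[O:9]=[CH2:2]`?

In this step a hydrogen-oxygen bond forms, a carbon-carbon bond breaks, a hydrogen-oxygen bond breaks, a carbon-carbon single bond becomes a double bond, a carbon-oxygen single bond becomes a double bond and a carbon-oxygen double bond becomes a single bond; the steps of its class, steps that start from one molecule, taken from two public data sets and computed anew, all share this pattern of bonds between the same elements. Of a structure only the changing bonds, and which of them have an atom in common, decide on membership; 10 non-hydrogen atoms is the largest member's size.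

What is the reactant? It is an open chain of three carbons, an aldehyde with a hydroxyl group on the chain. C1 is the aldehyde carbon: it bears one hydrogen and a double bond to O4. C6 is a methylene group joined to C1 and to C2. C2 is a second methylene group, and it carries O9, which in turn carries H9.

Where does the hydrogen go? H9 passes from O9 to the aldehyde oxygen: O9-H9 breaks and O4-H9 forms.

What happens to the chain? C2-C6 breaks, which parts the two methylene groups. O9-C2 rises to a double bond, C6-C1 rises to a double bond, and C1-O4 drops to a single bond.

Which atoms make up the saddle point's ring? H9, O4, C1, C6, C2 and O9 form a ring of six atoms there.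

What comes out? Two molecules do: formaldehyde, and ethenol, an enol with its hydroxyl group on C1 and a methylene end at C6.

Counted from the minimum at the reactant end of the path: electronic energies, gas phase, geometries from B3LYP-D3(BJ)/def2-SVP throughout. This step's barrier reads 35.5 kcal/mol at B3LYP-D3(BJ)/def2-SVP and 40.3 kcal/mol at ωB97M-V/def2-TZVP, a move by +4.8 kcal/mol. Eight of ten of the 36 steps of its class computed alike show a move between +4.0 kcal/mol and +7.6 kcal/mol, with a median of +6.0 kcal/mol: this step lies inside that span. Take the barrier at B3LYP-D3(BJ)/def2-SVP of a next step computed alike and add the median of its class; the barrier at ωB97M-V/def2-TZVP should lie within 2.0 kcal/mol of that: it held in eight of ten or more of these steps. Left as it stands, this step's 35.5 kcal/mol at B3LYP-D3(BJ)/def2-SVP lies 4.8 kcal/mol from its barrier at ωB97M-V/def2-TZVP; the class's median added gives a sum of 41.5 kcal/mol, 1.2 kcal/mol away: within the allowance. This step belongs to the 36 steps counted.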